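In `CO[C:2](=[CH2:7])[O:1][CH2:8][C:6]([Si](C)(C)C)=[CH2:3]` C2 bears a methoxy group, the oxygen O1 and the methylene end C7. O1 is bonded to C8, and C8 to C6, which carries the trimethylsilyl group and the methylene end C3. In `CO[C:2](=[CH2:7])[O:1][CH2:8][C:6](C(F)(F)F)=[CH2:3]` a trifluoromethyl group stands on C6 in its place, and nothing else differs.

What happens to these atoms? The step is `CO[C:2](=[CH2:7])[O:1][CH2:8][C:6]([Si](C)(C)C)=[CH2:3]>>CO[C:2]([CH2:7][CH2:3][C:6]([Si](C)(C)C)=[CH2:8])=[O:1]`, with the same labels in the trifluoromethyl member. C7-C3 forms and O1-C8 breaks, and the reacting atoms form a ring of six atoms, a chair at the transition state. C6 is in neither of these two bonds; the varied group sits on the atom next to both C3 and C8.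

What should the group on C6 do? The forecaster reasoned that the methoxy group on C2 would make its fragment a good carrier of negative charge. The forecaster pictured a polarized transition state with positive charge at C8 and C3. The trifluoromethyl group should withdraw density from those two ends and disfavour that charge. The trimethylsilyl group should accommodate it through mild donation and its polarizability. The forecaster concluded that the trimethylsilyl member would have the lower barrier, and it guessed a value for the gap.

Energies are given in electronic energy at ωB97M-V/def2-TZVP//B3LYP-D3(BJ)/def2-SVP in the gas phase and a barrier is counted from the reactant at its lowest located minimum, unless something else is named. On the direction of the effect, the blind forecast that the trimethylsilyl member would have the lower barrier does not hold: the barrier in electronic energy above the reactant at its lowest located minimum at ωB97M-V/def2-TZVP//B3LYP-D3(BJ)/def2-SVP in the gas phase for the trimethylsilyl member, 24.1 kcal/mol, is higher than that for the trifluoromethyl member, 22.5 kcal/mol. The blind forecast of 2.0 kcal/mol for the gap by which the trimethylsilyl member would lie below the other, both barriers taken in electronic energy above the reactant at its lowest located minimum at ωB97M-V/def2-TZVP//B3LYP-D3(BJ)/def2-SVP in the gas phase, came out 3.6 kcal/mol too large. With the trifluoromethyl group on C6, the barrier in electronic energy above the reactant at its lowest located minimum at ωB97M-V/def2-TZVP//B3LYP-D3(BJ)/def2-SVP in the gas phase of the trifluoromethyl member lies 1.6 kcal/mol below that of the trimethylsilyl member.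

How far has each bond come at the transition state? Bond orders are Wiberg bond orders in the IAO basis, at B3LYP-D3(BJ)/def2-SVP. C8 is bonded to C6. For O1-C8, the share of its change in bond order that O1-C8 has made at the transition state of the trifluoromethyl member, 38%, is smaller than that at the transition state of the trimethylsilyl member, 45%. C3 is bonded to C6 as well. For C7-C3, C7-C3 has covered 28% of the way to its product bond order at the transition state of the trimethylsilyl member, and C7-C3 has covered 33% of the way to its product bond order at the transition state of the trifluoromethyl member.

What of the two bonds as a pair? The mean share of their change in bond order that the two forming and breaking bonds have made at the transition state of the trimethylsilyl member, 36%, and that at the transition state of the trifluoromethyl member, 36%, are about the same, and the transition state is early in both members.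

How evenly do they change? The synchronicity at the transition state of the trifluoromethyl member, 0.93, is larger than that at the transition state of the trimethylsilyl member, 0.77.

Where does the step end? Its products are `[CH2:8]=[C:6]([CH2:3][CH2:7][C:2](=[O:1])OC)[Si](C)(C)C` and `[CH2:8]=[C:6]([CH2:3][CH2:7][C:2](=[O:1])OC)C(F)(F)F`, each a methyl ester with the methylene end C8 on C6. The reaction energy in electronic energy between the reactant and the product, each at its lowest located minimum at ωB97M-V/def2-TZVP//B3LYP-D3(BJ)/def2-SVP in the gas phase for the trifluoromethyl member, -37.6 kcal/mol, is lower than that for the trimethylsilyl member, -35.5 kcal/mol.

What do the barriers look like at the level used for the geometries? The barrier in electronic energy above the reactant at its lowest located minimum at B3LYP-D3(BJ)/def2-SVP in the gas phase for the trifluoromethyl member, 18.5 kcal/mol, is lower than that for the trimethylsilyl member, 19.9 kcal/mol.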